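`C1CC1[N+:3](=[CH2:4])[O-:7].C[C:9]#[C:8]c1ccco1`

Two bonds have to be made, C4-C9 and O7-C8. The reaction as drawn is `C1CC1[N+:3](=[CH2:4])[O-:7].C[C:9]#[C:8]c1ccco1>>C[C:9]1=[C:8](c2ccco2)[O:7][N:3](C2CC2)[CH2:4]1`. No bond has to break altogether. C4-N3 drops to a single bond. C9-C8 is drawn as a triple bond on the left and as a double bond on the right. N3-O7 is drawn as a single bond on both sides. As drawn, from left to right, this step is a 1,3-dipolar cycloaddition of a nitrone to an alkyne.

One reactant, `[CH2:4]=[N+:3]([O-:7])C1CC1`, carries a positive charge on N3 and a negative charge on O7. N3 also holds a three-membered carbon ring, and C4 is a methylene end doubly bonded to N3. The other reactant, `C[C:9]#[C:8]c1ccco1`, has a methyl group on C9 and a furan ring on C8. C4 ends up bonded to C9, the alkyne carbon with the methyl group, and O7 to C8, the alkyne carbon with the furan ring. The new ring holds five atoms, namely O7, N3, C4, C9 and C8. In the drawn product, `C[C:9]1=[C:8](c2ccco2)[O:7][N:3](C2CC2)[CH2:4]1`, the methyl group stays on C9, the furan ring on C8 and the three-membered ring on N3, and C9-C8 is the double bond of the new ring.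

The drawing fixes the atoms that end up joined. It leaves open how the path runs between the two sides.

Where on the path does the transition state lie? The transition state comes at 35% of the stretch of the path in which the bonds change. By bond order is meant the Wiberg bond order in the IAO basis. How far have the two forming bonds come at that point? The two forming bonds have made 31% of their change in bond order at the transition state, on average: by that measure (under 40% early, over 60% late) it is early; where it lies on the way, in per cent of the stretch, is another measure. Which of the two has come further there? C4-C9 is further along than O7-C8 at the transition state.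

What follows is electronic energy at B3LYP-D3(BJ)/def2-SVP in the gas phase, with each barrier counted from the complex of the two partners, wherever nothing else is named. How high does the transition state stand? The calculation finds a 15.7 kcal/mol barrier at B3LYP-D3(BJ)/def2-SVP in the gas phase, in electronic energy, above the complex of the two partners. Beside it stands a 20.1 kcal/mol barrier at ωB97M-V/def2-TZVP//B3LYP-D3(BJ)/def2-SVP in the gas phase, in electronic energy, above the complex of the two partners.

Do C4-C9 and O7-C8 change together, or one after the other? Along the path O7-C8 lags behind C4-C9. Along the path the bonds change in one stage. At what points of the stretch does each bond reach the middle of its change? C4-C9 is half changed at 39% of the stretch of the path in which the bonds change, and O7-C8 is half changed at 66% of that stretch.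

The atoms to watch next are C4, C9, O7 and C8. At 50% of the stretch of the path in which the bonds change, the electronic energy at B3LYP-D3(BJ)/def2-SVP in the gas phase is 11.0 kcal/mol above the complex of the two partners, with C4-C9 at 1.79 Å (bond order 0.70), O7-C8 at 2.23 Å (0.35).

Then turn to O7 and C8 once more. At 97% of that stretch the energy is -23.0 kcal/mol, with C4-C9 at 1.53 Å (bond order 0.97), O7-C8 at 1.49 Å (0.92). From the point at 97% of that stretch the energy has 14.3 kcal/mol yet to fall to the minimum at the product end of the path. The step has a -37.3 kcal/mol reaction energy at B3LYP-D3(BJ)/def2-SVP in the gas phase, in electronic energy, between the minima at the two ends of the path.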